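`C/[N:3]=[N+:1](\C)[N-:5]C(=O)C(F)(F)F.N#CC[CH:9]=[CH2:4]`

Notes to self on this step, written so I can rebuild it from the drawing alone.

Start with the three-nitrogen chain. N3 carries a methyl group and is drawn double-bonded to N1. N1, the middle atom, carries the second methyl group and the formal plus charge. N5 carries the formal minus charge and, right on it, a trifluoroacetyl group, so the two ends of the chain differ: a methyl group on N3, a trifluoroacetyl group on N5. The other partner is a terminal alkene. C4 is a bare methylene end, with two hydrogens and nothing else. C9 has one hydrogen and the cyanomethyl group, whose cyano group stays one carbon away from C9.

The step as drawn: `C/[N:3]=[N+:1](\C)[N-:5]C(=O)C(F)(F)F.N#CC[CH:9]=[CH2:4]>>C[N:3]1[N:1](C)[N:5](C(=O)C(F)(F)F)[C@H:9](CC#N)[CH2:4]1`.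

As drawn, from left to right, this step is a 1,3-dipolar cycloaddition of an azimine to an alkene.

One convention for these notes: the bond orders are of Wiberg's kind, in the IAO basis.

Reading the two sides against each other, two bonds form, N3-C4 and N5-C9. The methylene end goes to the methyl-bearing N3, and the substituted C9 goes to N5, the nitrogen with the trifluoroacetyl group. N3-N1 drops to a single bond, and C4-C9 drops to a single bond. The trifluoroacetyl group stays on N5, the cyanomethyl group stays on C9, and both methyl groups stay on their nitrogens. The ring of the drawn product has five atoms, three nitrogens in a row and two carbons.

The transition state here has the exo shape, with cyanomethyl as the reference group. The path runs in one stage. What follows is electronic energy at B3LYP-D3(BJ)/def2-SVP in the gas phase wherever nothing else is named, with each barrier counted from the complex of the two partners.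

On the climb, where do N3, C4, N5 and C9 stand, and at what energy? 25% into the stretch of the path in which the bonds change, the electronic energy at B3LYP-D3(BJ)/def2-SVP in the gas phase stands at 8.1 kcal/mol above the complex of the two partners; N3-C4 is 2.42 Å long (bond order 0.13), N5-C9 is 2.45 Å long (0.11).

Where does the transition state lie? The transition state lies at 53% of the stretch of the path in which the bonds change. Judged by how far the bond changes have come, the transition state is early.

How high is the barrier? The calculation gives a 12.8 kcal/mol barrier in electronic energy above the complex of the two partners at B3LYP-D3(BJ)/def2-SVP in the gas phase. Beside it stands an 18.2 kcal/mol barrier in electronic energy above the complex of the two partners at ωB97M-V/def2-TZVP//B3LYP-D3(BJ)/def2-SVP in the gas phase.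

On the other side of the saddle, how long are N3-C4 and N5-C9? 99% into the stretch of the path in which the bonds change, the electronic energy at B3LYP-D3(BJ)/def2-SVP in the gas phase stands at 16.3 kcal/mol below the complex of the two partners; N3-C4 is 1.47 Å long (bond order 0.98), N5-C9 is 1.66 Å long (0.86).

The point at 99% of that stretch is not the path's end: its energy stands 13.1 kcal/mol above the minimum at the product end of the path. The step comes with a reaction energy in electronic energy between the minima at the two ends of the path at B3LYP-D3(BJ)/def2-SVP in the gas phase that comes to -29.4 kcal/mol.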